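`CC(=O)O[C:8]1=[CH:6][C:3](=O)[C@H:5]1F`

The acetoxy group stands on C8, joined through its ester oxygen, and the fluorine stands on the neighbouring ring carbon, C5. The reactant, `CC(=O)O[C:8]1=[CH:6][C:3](=O)[C@H:5]1F`, is a four-membered ring of carbon atoms that holds one carbon-carbon double bond and one ketone carbonyl. Going round the ring from the acetoxy-bearing carbon, C8 is double-bonded to C6, which carries one hydrogen. C6 is joined to the carbonyl carbon C3, and C3 is joined to C5. C5 carries the fluorine and one hydrogen, is drawn as a stereocentre of defined configuration, and is bonded to C8, which completes the ring. The acetyl end of the ester group holds none of the changing bonds.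

The whole change is written `CC(=O)O[C:8]1=[CH:6][C:3](=O)[C@H:5]1F>>CC(=O)O/[C:8]([CH:6]=[C:3]=O)=[CH:5]\F`. In this step the ring opens: C3-C5 breaks. C3-C6 rises to a double bond, C8-C5 rises to a double bond, and C6-C8 drops to a single bond. The product, `CC(=O)O/[C:8]([CH:6]=[C:3]=O)=[CH:5]\F`, is an open chain with a ketene unit at one end, where C3 still bears its oxygen and is double-bonded to C6. C6 keeps its hydrogen and links that unit to C8. C8 still bears the acetoxy group, now at an inner position of the chain. C5 keeps its fluorine and its hydrogen and has become the far end of the chain. The stereocentre of the reactant is gone, and in its place stands a stereogenic double bond, drawn with the fluorine and the ester oxygen on the same side.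

This reaction's class has a card, which rests on 30 reactions of our own computing; each is, as drawn, an electrocyclic ring opening of a cyclobutenone to a vinylketene, and has a path that joins its two ends; all of them are computed here along the path that forms the new stereogenic double bond in the (Z) form, and start from a 4-fluorocyclobutenone with a group at position 3. The level is ωB97M-V/def2-TZVP//B3LYP-D3(BJ)/def2-SVP in the gas phase, the energies are electronic, and a barrier counts from the minimum at the reactant end of the path. The card's barriers have a median of 26.0 kcal/mol; eight of ten lie between 24.6 kcal/mol and 38.5 kcal/mol. How far such an estimate carries, the members show: left out in turn and given the median of the others, they are missed by 3.0 kcal/mol on the mean; for 77% of them the estimate lies within two kcal/mol. The card's estimate for this reaction, made without it, comes to 26.0 kcal/mol. The barrier from the calculation itself is 25.9 kcal/mol. Against the card's middle eight tenths this barrier lies inside the span. At 0.1 kcal/mol too high, the estimate's miss is smaller than the card's mean error of 3.0 kcal/mol. At the saddle point, for C3-C5 eight of ten of the card's reactions have 2.07 Å to 2.12 Å, the card estimates 2.10 Å, and the calculation gives 2.12 Å. By how far its bonds have changed, this is a central transition state.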